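`C=CC[N+:3](=[CH2:4])[O-:9].O=C[CH:6]=[CH2:5]`

What has to happen to the bonds? C4-C6 forms and O9-C5 forms; these are the two new bonds, and no bond of the drawn structures breaks outright. The partners are `C=CC[N+:3](=[CH2:4])[O-:9]` and `O=C[CH:6]=[CH2:5]`. In the drawn reactant C4 is doubly bonded to N3, which carries the positive formal charge, and O9 carries the negative one. C4-N3 drops to a single bond, and C6-C5 drops to a single bond. The product is `C=CC[N:3]1[CH2:4][C@@H:6](C=O)[CH2:5][O:9]1`, in which N3, C4, C6, C5 and O9 make up a ring, with the aldehyde group on C6 and the allyl group still on N3.

What does the saddle point look like? The reacting atoms form a ring of five atoms there, and the saddle's shape is exo, with the aldehyde's carbonyl group s-trans to the reacting C6-C5 double bond.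

Before any energy is quoted, what must be known about it? A barrier is a barrier at some level, counted from some zero. The convention comes now: the level is B3LYP-D3(BJ)/def2-SVP in the gas phase and the energies are given in electronic energy, unless something else is named; a barrier is counted from the separated molecules. The saddle point and the minima on both sides were optimised at that level; the other levels are single points on those structures.

How far does the barrier of this step differ once another level is applied to the same set of structures? Which way does each shift go, and by how much? I take the levels by name, one after another.

As for the same functional name with another basis set, set against B3LYP-D3(BJ)/def2-SVP, B3LYP/6-31G(d)//B3LYP-D3(BJ)/def2-SVP raises the barrier, counted from the separated molecules, by 6.2 kcal/mol, both in electronic energy in the gas phase (this shift includes the effect of dropping the dispersion correction).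

Next comes the second functional name with its triple-zeta basis: set against B3LYP-D3(BJ)/def2-SVP, M06-2X/6-311+G(d,p)//B3LYP-D3(BJ)/def2-SVP raises the barrier, counted from the separated molecules, by 2.7 kcal/mol, both in electronic energy in the gas phase.

Then the last of the three: set against B3LYP-D3(BJ)/def2-SVP, M06-2X/6-31G(d)//B3LYP-D3(BJ)/def2-SVP moves the barrier, counted from the separated molecules, by 0.0 kcal/mol, which counts as about the same, both in electronic energy in the gas phase.

Shifts are differences. What are the heights themselves? The starting value, found at the level of the geometry, is a barrier of 3.1 kcal/mol in electronic energy above the separated molecules at B3LYP-D3(BJ)/def2-SVP in the gas phase.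

The single points, in the order already used, begin with a barrier of 9.3 kcal/mol in electronic energy above the separated molecules at B3LYP/6-31G(d)//B3LYP-D3(BJ)/def2-SVP in the gas phase.

After it stands a barrier of 5.8 kcal/mol in electronic energy above the separated molecules at M06-2X/6-311+G(d,p)//B3LYP-D3(BJ)/def2-SVP in the gas phase.

The series of heights closes with a barrier of 3.1 kcal/mol in electronic energy above the separated molecules at M06-2X/6-31G(d)//B3LYP-D3(BJ)/def2-SVP in the gas phase.

What does the ring closure give back at each level? The calculation finds a reaction energy of -27.9 kcal/mol in electronic energy between the separate, relaxed molecules of the two sides at B3LYP-D3(BJ)/def2-SVP in the gas phase.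

The first single point has a reaction energy of -24.1 kcal/mol in electronic energy between the separate, relaxed molecules of the two sides at B3LYP/6-31G(d)//B3LYP-D3(BJ)/def2-SVP in the gas phase.

The computed values at the remaining two levels are a reaction energy of -33.3 kcal/mol in electronic energy between the separate, relaxed molecules of the two sides at M06-2X/6-311+G(d,p)//B3LYP-D3(BJ)/def2-SVP in the gas phase and a reaction energy of -38.8 kcal/mol in electronic energy between the separate, relaxed molecules of the two sides at M06-2X/6-31G(d)//B3LYP-D3(BJ)/def2-SVP in the gas phase.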